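I begin with the bonds in this step: `[Pd:1](<-[P:2](c1ccccc1)(c1ccccc1)c1ccccc1)([Br:4])[C@@H:5]([CH2:6]c1c(N)cc(OC)c(C(N[C@@H]2C[C@H]3N(CCCC3)C2)=O)c1)C(OC)=O>>[PdH:1]<-1([Br:4])(<-[P:2](c2ccccc2)(c2ccccc2)c2ccccc2)<-[CH:5](=[CH:6]1c1cc(c(OC)cc1N)C(=O)N[C@@H]1C[C@@H]2CCCCN2C1)C(=O)OC`. As drawn, Pd1-H6 forms, and C6-H6 breaks; C6 joins Pd1 as part of the bound alkene. The step is the loss of a beta hydrogen from a palladium alkyl to the metal. I read the metal next. In the starting complex Pd1 holds triphenylphosphine and bromide. At the start H6 and C6 are held by Pd1 in an agostic contact, which the drawing does not show. The source of both energies and geometries is a neural network potential, OrbMol v2. An ester hangs on C5, and an aryl ring on C6. This is a single step of the cycle, from a complex treated as already formed.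

The forecaster saw the drawing, the type of step and a note on the start, and no number. It reasoned that the C6-H6 bond was already stretched against the metal and that no ligand had to leave, so only a short slide of H6 remained and the barrier had to be small. It counted the benzylic position of C6, the growing alkene's conjugation with ring and ester, and bromide, a weak donor opposite the new hydride, as help. It set against these the ester on C5, which made the Pd1-C5 bond firm, though back-donation into the electron-poor alkene partly paid this back. It judged the hydride-alkene form a little uphill of the agostic start, with conjugation limiting the cost, and it took the remote amide and bicyclic amine for spectators. A mildly uphill step pointed to a late saddle, with Pd1-H6 almost at its full hydride length and C6-H6 well stretched.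

I follow the hydrogen first. C6-H6 goes from 1.21 Å at the start to 1.67 Å at the transition state. On C6-H6 in the transition state the forecaster said 1.50 Å, which is 0.17 Å too short. At the saddle point Pd1-H6 is 1.56 Å, at the end 1.53 Å. The forecast of 1.60 Å for Pd1-H6 at the transition state was 0.04 Å too long. Now the metal and its carbons. At the start Pd1-C6 is 2.27 Å, at the transition state 2.23 Å. Pd1-C5 runs from 2.04 Å through 2.15 Å in the transition structure to 2.24 Å. C5-C6 moves from 1.50 Å at the start to 1.41 Å in the transition structure and to 1.38 Å at the end. Then the other ligands. Pd1-P2 runs from 2.35 Å at the start to 2.30 Å at the transition state and to 2.26 Å at the end. Pd1-Br4 reads 2.49 Å at the saddle, against 2.44 Å at the start and 2.53 Å at the end. The angle C5-Pd1-Br4 reads 94° at the saddle point, against 95° at the start and 89° at the end. I check the final arrangement too. On Pd1, C5 lies opposite P2 at the start and the former H6 opposite Br4 at the end; rearranged forms were not computed. At the end the two groups on the bound alkene stand on one side of the double bond.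

OrbMol v2 aims to copy ωB97M-V/def2-TZVPD, and a small network trained at this level on like steps corrected its electronic energies. I turn to the energies now. Barriers count from the starting minimum, in gas-phase electronic energy. The step climbs over a barrier of 3.8 kcal/mol. One initial conformer lies behind the barrier. The forecast of 5.0 kcal/mol for the barrier ended up 1.2 kcal/mol too high. Counted from the start, the final form is 1.9 kcal/mol higher. For the end minus the start the guess was 2.5 kcal/mol, 0.6 kcal/mol too high. Last I weigh the limits. In one direction, forward or back, the barrier is near the error of the method. Zero-point energy is left out of the electronic energies, while a hydrogen moves in this step.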